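`C[Si:7](C)(C)[C:5](c1ccco1)=[O:2]`

Look at C5 in the drawing with me. It carries O2 as a carbonyl oxygen, a silicon atom Si7 with three methyl groups, and a furan ring. Here is the step as drawn: `C[Si:7](C)(C)[C:5](c1ccco1)=[O:2]>>C[Si:7](C)(C)[O:2][C:5]c1ccco1`. What changes? Si7-C5 breaks, Si7-O2 forms, and C5-O2 drops to a single bond. On the right, C5 is left with two neighbours, O2 and the furan ring.

The step drawn here, read from left to right, is a 1,2-shift of silicon from carbon to oxygen in an acylsilane.

What should such a step cost? The forecaster pictured Si7 bridging C5 and O2 on the way across. It reasoned that the new silicon-oxygen bond would be stronger than the silicon-carbon bond it replaces. That strength should ease the reorganisation. It thought the carbonyl pi bond would have to be given up along the way, and that this loss would be paid for in the barrier.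

And the end of the step? The forecaster judged the swap of a silicon-carbon bond for a silicon-oxygen bond to be favourable. It argued that trading the carbonyl pi bond for a divalent carbon would be strongly unfavourable. Donation from the lone pair of O2 and conjugation with the furan ring should ease that penalty. The product was expected to sit above the reactant on balance.

How high is the climb, then? One convention comes first: energies are given in electronic energy at ωB97M-V/def2-TZVP//B3LYP-D3(BJ)/def2-SVP in the gas phase, unless something else is named, and a barrier is counted from the reactant at its lowest located minimum. The calculation gives a barrier of 29.7 kcal/mol in electronic energy above the reactant at its lowest located minimum at ωB97M-V/def2-TZVP//B3LYP-D3(BJ)/def2-SVP in the gas phase. The blind forecast of 30.0 kcal/mol for the barrier in electronic energy above the reactant at its lowest located minimum at ωB97M-V/def2-TZVP//B3LYP-D3(BJ)/def2-SVP in the gas phase came out 0.3 kcal/mol too high, which counts as a hit.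

Now walk through the kinds of energy. With vibrations at their zero point, you have a barrier of 28.8 kcal/mol in electronic energy with zero-point energy above the reactant at its lowest located minimum at ωB97M-V/def2-TZVP//B3LYP-D3(BJ)/def2-SVP in the gas phase. Next comes a barrier of 28.4 kcal/mol in enthalpy above the reactant at its lowest located minimum at ωB97M-V/def2-TZVP//B3LYP-D3(BJ)/def2-SVP in the gas phase.

What is a free energy of activation? It is the thermodynamic cost of reaching the saddle point at a stated temperature.

Here you find a barrier of 28.6 kcal/mol in free energy (harmonic, 1 atm) above the reactant at its lowest located minimum at ωB97M-V/def2-TZVP//B3LYP-D3(BJ)/def2-SVP in the gas phase. Treating the soft vibrations differently, the calculation arrives at a barrier of 28.9 kcal/mol in free energy (low modes after Grimme, 1 atm) above the reactant at its lowest located minimum at ωB97M-V/def2-TZVP//B3LYP-D3(BJ)/def2-SVP in the gas phase. At the other standard state you read a barrier of 28.6 kcal/mol in free energy (harmonic, 1 M) above the reactant at its lowest located minimum at ωB97M-V/def2-TZVP//B3LYP-D3(BJ)/def2-SVP in the gas phase, and beside it stands a barrier of 28.9 kcal/mol in free energy (low modes after Grimme, 1 M) above the reactant at its lowest located minimum at ωB97M-V/def2-TZVP//B3LYP-D3(BJ)/def2-SVP in the gas phase.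

From where do you count? So far the count has started where the convention at the outset put it. A second starting point is the minimum at the reactant end of the path, and from there the calculation has a barrier of 27.9 kcal/mol in electronic energy above the minimum at the reactant end of the path at ωB97M-V/def2-TZVP//B3LYP-D3(BJ)/def2-SVP in the gas phase.

Where does the step lead? The step ends with a reaction energy of 18.8 kcal/mol in electronic energy between the minima at the two ends of the path at ωB97M-V/def2-TZVP//B3LYP-D3(BJ)/def2-SVP in the gas phase. You also meet a reaction energy of 24.6 kcal/mol in electronic energy between the minima at the two ends of the path at B3LYP-D3(BJ)/def2-SVP in the gas phase. You finally reach a reaction energy of 20.7 kcal/mol in electronic energy between the separate, relaxed molecules of the two sides at ωB97M-V/def2-TZVP//B3LYP-D3(BJ)/def2-SVP in the gas phase. On the energy of the product side, the blind forecast of 18.0 kcal/mol for the reaction energy in electronic energy between the separate, relaxed molecules of the two sides at ωB97M-V/def2-TZVP//B3LYP-D3(BJ)/def2-SVP in the gas phase came out 2.7 kcal/mol too low.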